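`Brc1ccc(-[c:10]2[n:11][n:7][cH:4][n:2][n:3]2)cc1.C[C:1]#[CH:8]>>C[C:1]1=[CH:8][C@:10]2(c3ccc(Br)cc3)[N:11]=[N:7][C@H:4]1[N:2]=[N:3]2`

`Br[c:10]1[n:11][n:7][cH:4][n:2][n:3]1.C[C:1]#[CH:8]>>C[C:1]1=[CH:8][C@:10]2(Br)[N:11]=[N:7][C@H:4]1[N:2]=[N:3]2`

As drawn, from left to right, either reaction is a Diels-Alder reaction of an azine with an alkyne.

The single change between the two structures is the group on C10. The 4-bromophenyl member carries a 4-bromophenyl group there, joined to C10 through a ring carbon, with its bromine on the ring carbon opposite that attachment; the bromo member carries a bromine atom directly on C10. In each member the azine is a six-membered ring of two carbons and four nitrogens, running C10, N11, N7, C4, N2, N3, and C4 bears a hydrogen. The alkyne partner in each is propyne, with the methyl group on C1 and a hydrogen on C8. Two new bonds are drawn, the same in each member: C10-C8 forms and C4-C1 forms. The changed group thus sits on an atom that gains a bond. C8-C1, a triple bond in the alkyne, is a double bond in the product. Within the azine ring, N3-N2 and N11-N7 rise to a double bond, while C10-N3, C10-N11, N2-C4 and N7-C4 drop to a single bond. The products are bicyclic adducts: C10 and C4 are bridgeheads, linked by three bridges of two atoms each, N11-N7, N3-N2 and C8-C1. Each product keeps its group on C10 and its hydrogen on C4.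

No structure is optimised anew for either level: the geometries are those of B3LYP-D3(BJ)/def2-SVP; every barrier below is an electronic energy in the gas phase; which barrier is the lower is said only for gaps over 1.0 kcal/mol; for either member a barrier is the height above the separated molecules.

For the 4-bromophenyl member the barrier at B3LYP-D3(BJ)/def2-SVP is 14.7 kcal/mol, for the bromo member it is 13.5 kcal/mol: the two lie 1.2 kcal/mol apart, and the bromo member has the lower barrier.

At ωB97M-V/def2-TZVP the calculation gives 17.4 kcal/mol for the 4-bromophenyl member and 17.0 kcal/mol for the bromo member; with 0.4 kcal/mol between the two, the barriers are too close to call.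

The 4-bromophenyl member's barrier moves by +2.7 kcal/mol from B3LYP-D3(BJ)/def2-SVP to ωB97M-V/def2-TZVP, the bromo member's by +3.5 kcal/mol; the bromo member's barrier less the 4-bromophenyl member's makes a gap of -1.2 kcal/mol before the change and of -0.4 kcal/mol after, a move of 0.8 kcal/mol.

For the 100 pairs counted in this class, which 84 reactions make up, the same change of level moves a barrier by 4.1 kcal/mol in the median and a pair's gap by 0.5 kcal/mol, sizes without sign; eight of ten gaps move by 1.2 kcal/mol or less; taken over the 46 pairs whose gap is called at B3LYP-D3(BJ)/def2-SVP: the same order at ωB97M-V/def2-TZVP in 39, the other order in none, too close to call in 7; this pair is among those counted.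

For a further pair of this class, the gap at ωB97M-V/def2-TZVP is usually found within 1.2 kcal/mol of the gap at B3LYP-D3(BJ)/def2-SVP; the barriers themselves move at least twice as far: 4.1 kcal/mol in the median against 0.5 kcal/mol; these numbers are on the change of level alone, not on how true either level is.

Worked on this pair: a move of 0.8 kcal/mol, within the allowance of 1.2 kcal/mol; and the order that is called at B3LYP-D3(BJ)/def2-SVP cannot be called at ωB97M-V/def2-TZVP.

How often such an estimate holds was counted on some computed cases of the class; for further cases it may hold less often.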